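`C=[CH:3][N@@H+:4](C)[O-:8]`

A: Two bonds carry this rearrangement. C3-O8 forms and N4-C3 breaks. The reactant is `C=[CH:3][N@@H+:4](C)[O-:8]`, the product `C=[CH:3][O:8][NH:4]C`.

B: Let me read the drawing. In the reactant N4 bears a formal positive charge and holds four things: the vinyl carbon C3, a methyl group, a hydrogen and O8, which bears the formal negative charge. C3 and O8 are both attached to N4 and have no bond to each other.

A: Right. In the product O8 stands between C3 and N4. The vinyl group has moved from nitrogen to oxygen, the nitrogen-oxygen bond is still there, and both formal charges are gone.

B: So the reacting atoms are C3, N4 and O8, and nothing else takes part?

A: Those three, and at the transition state they form a ring of three atoms. The methyl group and the hydrogen stay on N4 throughout, and the terminal methylene end stays on C3.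

B: Then my questions. Does the path hold an intermediate? Where on it does the transition state lie? How far has each bond come there? How high is the barrier, and where does the energy end?

A: The conventions come first, and they apply to all that follows: energies are given in electronic energy at B3LYP-D3(BJ)/def2-SVP in the gas phase, unless something else is named, and a barrier is counted from the minimum at the reactant end of the path. Likewise, bond orders are Wiberg bond orders in the IAO basis.

B: Fine. Start with the intermediate.

A: In the calculation the path runs in one stage.

B: Then go to the top. What do I look at there?

A: Look at the two distances from C3, one to O8 and one to N4, and at the bond order of each. The computed path shows that at 32% of the stretch of the path in which the bonds change the electronic energy at B3LYP-D3(BJ)/def2-SVP in the gas phase is 29.3 kcal/mol above the minimum at the reactant end of the path, with C3-O8 at 1.65 Å (bond order 0.54), N4-C3 at 1.56 Å (0.69).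

B: Is that point the saddle point itself?

A: Yes, the transition state lies at 32% of the stretch of the path in which the bonds change.

B: And how is that position judged by the bonds?

A: Judged by how far the bond changes have come, the transition state is early.

B: Which of the two bond changes has come further at that point?

A: There, at the transition state, N4-C3 is less advanced than C3-O8.

B: Can each bond be given a mark along the path?

A: It can. For the forming bond, C3-O8 is half changed at 34% of the stretch of the path in which the bonds change. For the breaking one, N4-C3 is half changed at 45% of that stretch.

B: Now the height, stated as a barrier.

A: The path's own level yields a barrier in electronic energy above the minimum at the reactant end of the path at B3LYP-D3(BJ)/def2-SVP in the gas phase that comes to 29.3 kcal/mol.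

B: Is there a second level on the same geometry?

A: There is, and it returns a barrier in electronic energy above the minimum at the reactant end of the path at ωB97M-V/def2-TZVP//B3LYP-D3(BJ)/def2-SVP in the gas phase that comes to 31.4 kcal/mol.

B: Then take me to the product end. What is there to check?

A: Check again the two distances from C3, and read where the energy stands against the starting minimum. The computed end of the stretch is this: at 100% of the stretch of the path in which the bonds change the electronic energy at B3LYP-D3(BJ)/def2-SVP in the gas phase is 14.9 kcal/mol below the minimum at the reactant end of the path, with C3-O8 at 1.38 Å (bond order 0.99), N4-C3 at 2.11 Å (0.04).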